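In `CO[c:5]1o[cH:6][cH:9][cH:3]1.C/[N:2]=[CH:7]/c1ccncc1>>CO[C@:5]12O[C@H:6]([CH:9]=[CH:3]1)[C@H:7](c1ccncc1)[N:2]2C`, the bonds to make are C6-C7 and C5-N2. As drawn, no bond breaks outright. C7-N2, C6-C9 and C3-C5 each drop to a single bond, and C9-C3 rises to a double bond. The step drawn here, read from left to right, is a hetero-Diels-Alder reaction of a diene with a heterodienophile.

Reading the left side: the five-membered ring of `CO[c:5]1[cH:3][cH:9][cH:6]o1` holds one oxygen, with C5, C3, C9 and C6 as its carbons. C5 carries the methoxy group and is bonded to the ring oxygen. C6 is the ring oxygen's other neighbour and carries a hydrogen. In `C/[N:2]=[CH:7]/c1ccncc1`, C7 holds a hydrogen and the pyridine ring, and N2 holds a methyl group. On the right, in `CO[C@@:5]12[CH:3]=[CH:9][C@@H:6](O1)[C@H:7](c1ccncc1)[N:2]2C`, C5 bears the methoxy group, the ring oxygen, N2 and C3. C5 and C6 are joined through the ring oxygen, through C3 and C9, and through N2 and C7.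

The saddle point is endo, and at it the reacting atoms form a ring of six atoms. Its geometry and those of the minima on both sides were optimised at B3LYP-D3(BJ)/def2-SVP; each other level below is a single point on those geometries. Open for me: what does each other level do to the barrier, how high is the barrier at each, and what becomes of the reaction energy? The level is B3LYP-D3(BJ)/def2-SVP in the gas phase, the energies are given in electronic energy and a barrier is counted from the separated molecules, unless something else is named.

Shifts come first, each set against the geometry's own level. To begin, set against B3LYP-D3(BJ)/def2-SVP, B3LYP/6-31G(d)//B3LYP-D3(BJ)/def2-SVP raises the barrier, counted from the separated molecules, by 10.6 kcal/mol; both barriers are in electronic energy in the gas phase. Next, set against B3LYP-D3(BJ)/def2-SVP, B3LYP-D3(BJ)/def2-TZVP//B3LYP-D3(BJ)/def2-SVP raises the barrier, counted from the separated molecules, by 4.5 kcal/mol; both barriers are in electronic energy in the gas phase. Closing my notes on the shifts, set against B3LYP-D3(BJ)/def2-SVP, M06-2X/6-311+G(d,p)//B3LYP-D3(BJ)/def2-SVP moves the barrier, counted from the separated molecules, by 0.6 kcal/mol: the two values count as about the same; both barriers are in electronic energy in the gas phase.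

Now the barriers themselves, in the same order of levels, with the geometry's own level at the head and one extra level at the end. On the geometries optimised at B3LYP-D3(BJ)/def2-SVP, the saddle point's and those of the minima on both sides, the barrier in electronic energy above the separated molecules in the gas phase comes to 22.6 kcal/mol at B3LYP-D3(BJ)/def2-SVP, 33.2 kcal/mol at B3LYP/6-31G(d), 27.1 kcal/mol at B3LYP-D3(BJ)/def2-TZVP, 23.2 kcal/mol at M06-2X/6-311+G(d,p) and 21.6 kcal/mol at M06-2X/6-31G(d).

What does each level give for the two sides of the step? My note starts with a -1.9 kcal/mol reaction energy between the separate, relaxed molecules of the two sides, in electronic energy at B3LYP-D3(BJ)/def2-SVP in the gas phase. Beside it goes an 8.3 kcal/mol reaction energy between the separate, relaxed molecules of the two sides, in electronic energy at B3LYP/6-31G(d)//B3LYP-D3(BJ)/def2-SVP in the gas phase. The next entry is a 4.2 kcal/mol reaction energy between the separate, relaxed molecules of the two sides, in electronic energy at B3LYP-D3(BJ)/def2-TZVP//B3LYP-D3(BJ)/def2-SVP in the gas phase. Then comes a -5.9 kcal/mol reaction energy between the separate, relaxed molecules of the two sides, in electronic energy at M06-2X/6-311+G(d,p)//B3LYP-D3(BJ)/def2-SVP in the gas phase. The notes close with a -7.8 kcal/mol reaction energy between the separate, relaxed molecules of the two sides, in electronic energy at M06-2X/6-31G(d)//B3LYP-D3(BJ)/def2-SVP in the gas phase.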